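Start with the drawings on the board, `C/[N:8]=[CH:5]/[O:7][C:6](C)=O` and `C[C:6](=O)[O:7]/[CH:5]=[N:8]/C(C)C`. Each has an acetyl group on O7, a single hydrogen on C5 and an alkyl group on N8: methyl in one member, isopropyl in the other. Nothing else differs between them. Here is the reaction as drawn for the methyl member: `C/[N:8]=[CH:5]/[O:7][C:6](C)=O>>C[N:8]([CH:5]=[O:7])[C:6](C)=O`. And here it is for the isopropyl member: `CC(C)/[N:8]=[CH:5]/[O:7][C:6](C)=O>>CC(C)[N:8]([C:6](C)=O)[CH:5]=[O:7]`.

What has to happen? N8-C6 forms and O7-C6 breaks. C5-N8 drops to a single bond and C5-O7 rises to a double bond. The acetyl group moves from oxygen to nitrogen, and C5 ends up as a formyl carbon. Where does the change sit? The varied group stands directly on N8, an atom that gains a bond.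

What would you predict from the structures alone? The forecaster pictured N8 swinging its lone pair onto C6. It reasoned that isopropyl would be the stronger donor and should make that lone pair more available. It argued that the isopropyl group would also press on the acetyl group passing over the nitrogen at the transition state. The forecaster expected the product to feel the same pressure with isopropyl and the transition state to inherit part of it. The forecaster concluded that this pressure would outweigh the donor effect. It expected the methyl member to have the lower barrier and it guessed a figure for the gap.

The level is ωB97M-V/def2-TZVP//B3LYP-D3(BJ)/def2-SVP in the gas phase and the energies are given in electronic energy, unless something else is named; a barrier is counted from the reactant at its lowest located minimum. The blind forecast that the methyl member would have the lower barrier holds: the barrier in electronic energy above the reactant at its lowest located minimum at ωB97M-V/def2-TZVP//B3LYP-D3(BJ)/def2-SVP in the gas phase for the methyl member, 21.8 kcal/mol, is lower than that for the isopropyl member, 25.5 kcal/mol. As for the size, the blind forecast of 1.5 kcal/mol for the gap by which the methyl member would lie below the other, both barriers taken in electronic energy above the reactant at its lowest located minimum at ωB97M-V/def2-TZVP//B3LYP-D3(BJ)/def2-SVP in the gas phase, came out 2.2 kcal/mol too small. Set directly side by side, the barrier in electronic energy above the reactant at its lowest located minimum at ωB97M-V/def2-TZVP//B3LYP-D3(BJ)/def2-SVP in the gas phase of the methyl member lies 3.7 kcal/mol below that of the isopropyl member.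

Now you should look inside each transition state. Take the bond on the varied atom, N8-C6, then O7-C6, then the evenness of the two. Before you compare them, a word on the measure: bond orders are Wiberg bond orders in the IAO basis, at B3LYP-D3(BJ)/def2-SVP. What do the two members show? The two members are about the same in the mean share of their change in bond order that the two forming and breaking bonds have made, the share of its change in bond order that N8-C6 has made, the share of its change in bond order that O7-C6 has made and the synchronicity, all at the transition state. Where along the path does each saddle point stand? The transition state is central in both members.

Now go to the far end of the path, to `CC(=O)N(C)C=O` and `CC(=O)N(C=O)C(C)C`. Where does each step end? The reaction energy in electronic energy between the separate, relaxed molecules of the two sides at ωB97M-V/def2-TZVP//B3LYP-D3(BJ)/def2-SVP in the gas phase for the isopropyl member, -13.5 kcal/mol, is higher than that for the methyl member, -19.2 kcal/mol.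

And what do you see if you stay with the method that optimised the structures? The barrier in electronic energy above the reactant at its lowest located minimum at B3LYP-D3(BJ)/def2-SVP in the gas phase for the isopropyl member, 23.5 kcal/mol, is higher than that for the methyl member, 19.7 kcal/mol.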